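`C[SiH:3](C)[O:7]/[C:2](C(F)(F)F)=[CH:6]\[C:5](C(F)F)=[O:1]>>C[SiH:3](C)[O:1]/[C:5](C(F)F)=[CH:6]\[C:2](C(F)(F)F)=[O:7]`

`C[SiH:3](C)[O:7]/[C:2](C(F)(F)F)=[CH:6]\[C:5](CC#N)=[O:1]>>C[SiH:3](C)[O:1]/[C:5](CC#N)=[CH:6]\[C:2](C(F)(F)F)=[O:7]`

Read from left to right, both reactions drawn here are of one class: each is a 1,5-shift of a silyl group between the two oxygens of a silyl enol ether of a 1,3-dicarbonyl compound.

The single change between the two structures is the group on C5: the difluoromethyl member carries a difluoromethyl group there, a carbon with two fluorine atoms and one hydrogen, and the cyanomethyl member carries a cyanomethyl group, a methylene carbon joined to a cyano group. All other atoms of the two reactants are alike. Each reactant has a dimethylsilyl group, Si3 with two methyl groups and one hydrogen, bound to O7. O7 stands on C2, which also bears a trifluoromethyl group and is double-bonded to C6; C6 is joined by a single bond to C5, the carbonyl carbon, which is double-bonded to O1. In both reactions the new bond O1-Si3 forms and O7-Si3 breaks, and the silicon passes from one oxygen to the other across the chain O7, C2, C6, C5, O1. Within that chain, C5-C6 and C2-O7 each rise to a double bond, while O1-C5 and C6-C2 each drop to a single bond. C5, the seat of the changed group, belongs to neither O1-Si3 nor O7-Si3; it is the direct neighbour of O1, the atom that receives the silicon. Each product has the silyl group on O1 and the changed group on the enol carbon C5, and C2 is a ketone carbon bearing the trifluoromethyl group.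

The zero of both barriers is the reactant at its lowest located minimum; no structure is optimised anew for the other kind of energy: geometries and harmonic frequencies are those of B3LYP-D3(BJ)/def2-SVP; all barriers here come from one level, B3LYP-D3(BJ)/def2-SVP, in the gas phase; gaps of 1.0 kcal/mol or less are left uncalled; 298.15 K and 1 atm, ideal gas, are the conditions of the free energies. In electronic energy the calculation gives 11.0 kcal/mol for the difluoromethyl member and 12.1 kcal/mol for the cyanomethyl member: the difluoromethyl member has the lower one, by 1.1 kcal/mol. In free energy, the difluoromethyl member has a barrier of 12.4 kcal/mol and the cyanomethyl member one of 11.5 kcal/mol; at 0.9 kcal/mol apart the two are too close to call. With the change of the kind of energy the difluoromethyl member's barrier moves by +1.4 kcal/mol and the cyanomethyl member's by -0.6 kcal/mol; the cyanomethyl member's barrier less the difluoromethyl member's makes a gap of +1.1 kcal/mol before the change and of -0.9 kcal/mol after, a move of 2.0 kcal/mol. Over 42 counted pairs, made of 51 reactions of this class, the same change of the kind of energy moves a barrier by 1.2 kcal/mol in the median and a pair's gap by 0.4 kcal/mol, sizes without sign; eight of ten gaps move by 0.6 kcal/mol or less; 16 of the pairs have a gap that is called in electronic energy: in free energy the order is kept in 13 of these, turned round in none and too close to call in 3; the count holds this pair too. Where a further pair of the class comes in, the gap in free energy is estimated as the gap in electronic energy, plus or minus 0.6 kcal/mol in eight cases of ten; against a gap's 0.4 kcal/mol, a barrier's own median move is 1.2 kcal/mol: twice as much or more; these numbers leave aside how near the harmonic treatment comes to the truth. Worked on this pair: a move of 2.0 kcal/mol, beyond the 0.6 kcal/mol that eight of ten keep; the order of the two is called in electronic energy and too close to call in free energy.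

How often such an estimate holds was counted on some computed cases of the class; for further cases it may hold less often.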